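What can be read off the drawing before any number is brought in? The 3-pyridyl member is `COC(=O)[C:5](C)=[N+:3]=[N-:2].c1cncc(C[C:1]#[CH:6])c1>>COC(=O)[C@@:5]1(C)[N:3]=[N:2][C:1](Cc2cccnc2)=[CH:6]1`, and the (methoxycarbonyl)methyl member is `COC(=O)[C:5](C)=[N+:3]=[N-:2].COC(=O)CC[C:1]#[CH:6]>>COC(=O)CC[C:1]1=[CH:6][C@:5](C)(C(=O)OC)[N:3]=[N:2]1`. In both, C5 bears a methyl group and the ester group, and C6 bears a hydrogen. C1 bears a methylene group in both. That methylene stands next to a reacting atom, and the one change is what it carries: a 3-pyridyl ring or a (methoxycarbonyl)methyl group. Two bonds form, C5-C6 and N2-C1, and a ring of five atoms closes.

Can a change beside C1 reach the forming bonds at all? The forecaster reasoned that saturated carbons insulated both groups from the reacting atoms. It argued that the groups would differ in remote inductive strength and weak dispersion alone. The forecaster concluded that the two barriers would come out essentially the same. It guessed that any gap would be slight and would leave the 3-pyridyl member perhaps trivially lower.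

Energies are given in electronic energy at ωB97M-V/def2-TZVP//B3LYP-D3(BJ)/def2-SVP in the gas phase and a barrier is counted from the separated molecules, unless something else is named. On the two barriers, the blind forecast that the two barriers would come out about the same does not hold: the barrier in electronic energy above the separated molecules at ωB97M-V/def2-TZVP//B3LYP-D3(BJ)/def2-SVP in the gas phase for the 3-pyridyl member, 15.8 kcal/mol, is lower than that for the (methoxycarbonyl)methyl member, 18.2 kcal/mol. The blind forecast of 0.5 kcal/mol for the gap between the two barriers in electronic energy above the separated molecules at ωB97M-V/def2-TZVP//B3LYP-D3(BJ)/def2-SVP in the gas phase came out 1.9 kcal/mol too small. Read from one member to the other, the calculation has it that the barrier in electronic energy above the separated molecules at ωB97M-V/def2-TZVP//B3LYP-D3(BJ)/def2-SVP in the gas phase of the 3-pyridyl member lies 2.4 kcal/mol below that of the (methoxycarbonyl)methyl member.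

What has to be known now is what each transition state looks like. The changed group stands on the methylene beside C1. The bond to ask about next is N2-C1, and then C5-C6. Bond orders are Wiberg bond orders in the IAO basis, at B3LYP-D3(BJ)/def2-SVP. For these two bonds, the two members are about the same in the C5-C6 distance, the N2-C1 distance, the mean share of their change in bond order that the two forming bonds have made and the synchronicity, all at the transition state. As to the position on the path, the transition state is early in both members.

Where does the step end? The reaction energy in electronic energy between the separate, relaxed molecules of the two sides at ωB97M-V/def2-TZVP//B3LYP-D3(BJ)/def2-SVP in the gas phase for the 3-pyridyl member, -50.6 kcal/mol, is lower than that for the (methoxycarbonyl)methyl member, -49.4 kcal/mol.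

And does the gap depend on the method? The barrier in electronic energy above the separated molecules at B3LYP-D3(BJ)/def2-SVP in the gas phase for the 3-pyridyl member, 10.9 kcal/mol, is lower than that for the (methoxycarbonyl)methyl member, 12.9 kcal/mol.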